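What do the drawn structures say before any energy is asked for? In `[H]/N=C(\N)[N:6](C)[O:8][CH2:4]N` the nitrogen N6 carries a methyl group, the carbon of an amidine unit and the oxygen O8. O8 in turn holds the methylene carbon C4, and C4 bears an amino group. In `[H]/N=C(\N)[N+:6](C)([O-:8])[CH2:4]N` the same methylene carbon sits on N6, which now has four substituents and a formal positive charge, while O8 stays on N6 alone with a formal negative charge. So two bonds change. C4-O8 breaks. C4-N6 forms. N6 and O8 are bonded on both sides of the arrow, so the methylene group moves from one atom to its direct neighbour, and at the saddle point the reacting atoms C4, N6 and O8 form a ring of three atoms.

How high is the climb for such a shift of a carbon, and how much does the answer depend on the level that is asked? One convention has to be fixed before any number. In this account, unless something else is named, an energy here is an electronic energy at B3LYP-D3(BJ)/def2-SVP in the gas phase, and a barrier is counted from the minimum at the reactant end of the path. The saddle point and the minima on both sides were optimised at B3LYP-D3(BJ)/def2-SVP; every other level named below is a single point on those geometries.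

What does the dispersion term alone do to the climb? The calculation gives a direct reply: at B3LYP-D3(BJ)/def2-SVP, in electronic energy, the D3(BJ) dispersion term moves the barrier, counted from the minimum at the reactant end of the path, by 1.0 kcal/mol, which counts as about the same.

What happens on going to the next level? According to the calculation, in electronic energy in the gas phase, the change from B3LYP-D3(BJ)/def2-SVP to M06-2X/def2-TZVP//B3LYP-D3(BJ)/def2-SVP raises the barrier, counted from the minimum at the reactant end of the path, by 2.9 kcal/mol.

And on going to the third? Here the calculation finds that in electronic energy in the gas phase, the change from B3LYP-D3(BJ)/def2-SVP to ωB97M-V/def2-TZVP//B3LYP-D3(BJ)/def2-SVP moves the barrier, counted from the minimum at the reactant end of the path, by 0.1 kcal/mol, which counts as about the same.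

With the shifts told, what are the barriers themselves? The calculation finds that on the geometries optimised at B3LYP-D3(BJ)/def2-SVP, the saddle point's and those of the minima on both sides, the barrier in electronic energy above the minimum at the reactant end of the path in the gas phase comes to 58.2 kcal/mol at B3LYP-D3(BJ)/def2-SVP, 59.2 kcal/mol at B3LYP/def2-SVP, 61.1 kcal/mol at M06-2X/def2-TZVP and 58.1 kcal/mol at ωB97M-V/def2-TZVP.

Where does the product minimum lie against the reactant minimum? At the geometry's own level the calculation gives a 14.4 kcal/mol reaction energy in electronic energy between the minima at the two ends of the path at B3LYP-D3(BJ)/def2-SVP in the gas phase. With the dispersion term left out it gives a 16.4 kcal/mol reaction energy in electronic energy between the minima at the two ends of the path at B3LYP/def2-SVP//B3LYP-D3(BJ)/def2-SVP in the gas phase. The next single points yield a 13.0 kcal/mol reaction energy in electronic energy between the minima at the two ends of the path at M06-2X/def2-TZVP//B3LYP-D3(BJ)/def2-SVP in the gas phase. The remaining ones yield a 13.0 kcal/mol reaction energy in electronic energy between the minima at the two ends of the path at ωB97M-V/def2-TZVP//B3LYP-D3(BJ)/def2-SVP in the gas phase.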